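`[Pd+:3]([c:1]1ccc(Cc2c(N)n[nH]c2NC(C)=O)cc1)(<-[P:2](C)(C)c1ccccc1)<-[OH:6][B-:5]1([c:4]2ccc(F)cc2)OCCO1`

On both sides of the step, Pd3 keeps the aryl ring at C1, whose para position carries a methylene link to a pyrazole bearing an amino group and an acetylamino group. O6 also stays attached to both Pd3 and B5, and B5 stays in its five-membered ring with the glycol oxygens. `[Pd+:3]([c:1]1ccc(Cc2c(N)n[nH]c2NC(C)=O)cc1)(<-[P:2](C)(C)c1ccccc1)<-[OH:6][B-:5]1([c:4]2ccc(F)cc2)OCCO1>>[Pd:3]([c:1]1ccc(Cc2c(N)n[nH]c2NC(C)=O)cc1)(<-[P:2](C)(C)c1ccccc1)([c:4]1ccc(F)cc1)<-[OH:6][B:5]1OCCO1` Pd3 carries dimethylphenylphosphine through P2. At the start, Pd3 holds C1, P2 and O6, while B5 holds C4 of the fluorophenyl ring, O6 and the ring oxygens. What happens here is a transmetalation, in which an aryl group moves from boron to palladium. This is one step of the cycle, from a complex taken as formed. One bond is made, Pd3-C4, and one is lost, C4-B5.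

The forecast took Pd3 as a cationic, three-coordinate center with an open site opposite P2, and it placed C4 near that site, with the ring of Pd3, O6, B5 and C4 largely preorganized. It therefore saw the aryl group sliding from boron onto palladium with little reorganization. The para fluorine weakens the ipso carbon a little, it reasoned, but the tetrahedral boronate is already activated and the glycol oxygens stabilize the emerging three-coordinate boron. Against this stood the entry of C4 opposite the phosphine, a strong trans-influence position, and the cost of the strained ring, which together argued for a moderate barrier. At the saddle point it pictured C4 bridging the two centers, with the bond to palladium still longer than its final value. It judged the end strongly favoured by the neutralized charge separation, the new bond from palladium to carbon and the planar boron, and it let the weakly held O6 and the mutually opposed strong groups trim that gain before committing to a clearly downhill step.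

Read each energy as a gas-phase electronic energy and each barrier as the height above the first minimum. Behind the numbers is a neural network potential, OrbMol v2, built to match ωB97M-V/def2-TZVPD; only one starting conformer was followed. The calculation places a saddle point 11.8 kcal/mol above the start. The forecast of 12.0 kcal/mol for the barrier was 0.2 kcal/mol too high. Start and end differ by 0.5 kcal/mol and count as level. On end minus start the forecaster said -15.0 kcal/mol, which is 14.5 kcal/mol too low. Pd3-C4 goes from 2.34 Å at the start to 2.15 Å at the saddle point and to 2.04 Å at the end. The forecast of 2.20 Å for the forming bond at the saddle point was 0.06 Å too long. C4-B5 goes from 1.64 Å at the start to 2.01 Å at the saddle point. The guess for the breaking bond at the saddle point, 1.80 Å, lay 0.21 Å too short. B5-O6 reads 1.46 Å at the saddle point, against 1.55 Å at the start and 1.39 Å at the end. Pd3-O6 is 2.14 Å at the start and 2.17 Å at the saddle point. Pd3-P2 moves from 2.22 Å through 2.28 Å at the saddle point to 2.35 Å. At the saddle point the angle C4-Pd3-O6 comes to 80°; it is 69° at the start and 90° at the end. At the saddle point the four atoms on Pd3 pair off, C4 across from P2 and O6 across from C1.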